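`C[c:8]1[n:2][n:3][cH:7][n:4][n:9]1.CO[C:10]#[CH:6]`

A methyl group on C8, a hydrogen on C7, a methoxy group on C10 and a hydrogen on C6: these are the groups at the four reacting carbons of `C[c:8]1[n:2][n:3][cH:7][n:4][n:9]1.CO[C:10]#[CH:6]>>CO[C:10]1=[CH:6][C@:8]2(C)[N:2]=[N:3][C@H:7]1[N:4]=[N:9]2`. As drawn, from left to right, this step is a Diels-Alder reaction of an azine with an alkyne. The azine is a tetrazine, a six-membered ring that runs C8, N2, N3, C7, N4, N9, with two nitrogens between its two carbons on each side. The alkyne is methoxyacetylene, with the triple bond C6-C10, the oxygen on C10 and a hydrogen on C6. Two bonds form: C8-C6, which joins the methyl-bearing ring carbon to the hydrogen-bearing end of the alkyne, and C7-C10, which joins the hydrogen-bearing ring carbon to the methoxy-bearing end. C6-C10 drops to a double bond. C8-N2, C8-N9, N3-C7 and N4-C7 drop to single bonds, while N2-N3 and N4-N9 rise to double bonds. The product is bicyclic: C8 and C7 are bridgeheads, joined by three two-atom bridges, N2-N3, N4-N9 and C6-C10. The class here is one where two molecules meet at the saddle point; the barriers stand above the separated molecules, and B3LYP-D3(BJ)/def2-SVP, gas phase, supplied energies, geometries and harmonic frequencies. To the electronic barrier is added the change in zero-point energy, the energy that a molecule's vibrations keep even at absolute zero. This step's barrier is 13.0 kcal/mol in electronic energy and 14.1 kcal/mol with zero-point energy: a correction of +1.1 kcal/mol. In the 182 steps counted for this class the median correction is +1.1 kcal/mol, four in five from +0.8 kcal/mol to +1.5 kcal/mol; this step's correction lies inside that range. Expect a further step's barrier with zero-point energy to be its electronic barrier plus 1.1 kcal/mol, with a margin of 0.4 kcal/mol, as in at least four of five counted steps of the class. Applied here the rule yields 14.1 kcal/mol, the calculation 14.1 kcal/mol; that leaves 0.0 kcal/mol, which is inside the margin.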